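Which bonds have to change in `C[C@H]1CCN1c1c(Cl)cc2cc(C(=O)N[C@H]3[CH2:8][C@:6](C)(C3)[O:1][C:3](C)=[O:2])cnc2n1>>C[C:3]([OH:2])=[O:1].[CH:8]1[C@@H](C[C:6]=1C)NC(c1cc2c(nc1)nc(N1CC[C@@H]1C)c(c2)Cl)=O`? O2-H8 has to form, while O1-C6 and C8-H8 have to break. As drawn, the step is a loss of acetic acid from an acetate. What else does the drawing demand? C3-O2 becomes a single bond, C3-O1 becomes a double bond, and C6-C8 becomes double.

What stands around these atoms? The reactant carries a four-membered carbon ring. C6 is a member of that ring and bears a methyl group besides O1. C8 is its neighbour in the ring, and H8 is one of the two hydrogens on C8. O2 is the carbonyl oxygen of the acetate, and C3 links it to O1. No third molecule appears on the left side of the arrow: O2 of the same acetate takes H8.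

Before any claim about the transition state, what are the bonds like in the molecules as drawn? For the two bonds that break, the reference is O1-C6 at 1.45 Å at the path's reactant end and C8-H8 at 1.09 Å at the path's start. For the new bond, the reference is O2-H8 at 0.98 Å at the path's product end.

Now the real question: how far apart do O1 and C6 stand at the transition state, and where does H8 lie between C8 and O2? The optimised structure has O2-H8 of length 1.36 Å and O1-C6 at 2.19 Å and C8-H8 at 1.27 Å at the saddle point.

A length is only one measure, so how much bonding do these contacts carry? Here, the bond orders are Wiberg values, taken from GFN2-xTB. The computation gives an O1-C6 bond order of 0.19 at the transition state, a C8-H8 bond order of 0.50 and an O2-H8 bond order of 0.31. What of the acetate carbon, whose two bonds to oxygen trade roles? Its bonds show a C3-O2 bond order of 1.36 and a C3-O1 bond order of 1.55. And the ring bond that gains double-bond character? It stands at a C6-C8 bond order of 1.34.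

Only the energy remains to be known: how high is the barrier, and where does the step finish? For the energies, gas-phase electronic energy is meant, counted from the minimum at the start of the path. Energies and structures rest on OrbMol v2, a neural network potential. The potential was fitted to ωB97M-V/def2-TZVPD. A small network taught on like steps at the potential's target DFT level adjusted the electronic energies and left the geometries unchanged. The climb comes out as a 48.0 kcal/mol barrier. The products stand at a reaction energy that comes to 15.1 kcal/mol between the minima at either end, where the products stay together as one complex. A single initial conformer lies behind the barrier. Zero-point energy is left out of the electronic energies, and a hydrogen moves in this step.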